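`C=C[N:3]=[N+:2]=[N-:5].CO[C:4](C)=[CH2:6]`

A ring of five reacting atoms, N3, N2, N5, C6 and C4, stands at the saddle point of the reaction `C=C[N:3]=[N+:2]=[N-:5].CO[C:4](C)=[CH2:6]>>C=C[N:3]1[N:2]=[N:5][CH2:6][C@:4]1(C)OC`.

As drawn, from left to right, this step is a 1,3-dipolar cycloaddition of an azide to an alkene.

The azide chain runs N3, N2, N5, with the vinyl group on N3, the formal positive charge on N2 and the formal negative charge on N5. The alkene carbon C4 bears a methyl group and a methoxy group, and C6 is the methylene end. Two bonds form: N3-C4 and N5-C6. N3-N2 drops to a single bond, and C4-C6 drops to a single bond. In the drawn product, N3 keeps the vinyl group and C4 keeps its methyl and methoxy groups.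

The saddle point and the minima on both sides were optimised at B3LYP-D3(BJ)/def2-SVP, and each further level is a single point on those geometries. How high is the barrier for this step? What does each further level give for the same structures, and how far apart do the values lie?

The setting, unless another is named: electronic energy, B3LYP-D3(BJ)/def2-SVP, the gas phase, with a barrier measured from the separated molecules.

The starting value for the step is a barrier of 13.6 kcal/mol in electronic energy above the separated molecules at B3LYP-D3(BJ)/def2-SVP in the gas phase. Keeping the basis set and changing the functional yields a barrier of 13.7 kcal/mol in electronic energy above the separated molecules at PBE0-D3(BJ)/def2-SVP//B3LYP-D3(BJ)/def2-SVP in the gas phase. The remaining single point replaces both the functional and the basis set. Its result is a barrier of 22.3 kcal/mol in electronic energy above the separated molecules at ωB97X-D/def2-TZVP//B3LYP-D3(BJ)/def2-SVP in the gas phase.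

The two sides of the step can also be set against each other, with the reactants on one side and the ring product on the other. The calculation gives a -27.9 kcal/mol reaction energy in electronic energy between the separate, relaxed molecules of the two sides at B3LYP-D3(BJ)/def2-SVP in the gas phase. The first single point yields a -35.2 kcal/mol reaction energy in electronic energy between the separate, relaxed molecules of the two sides at PBE0-D3(BJ)/def2-SVP//B3LYP-D3(BJ)/def2-SVP in the gas phase. The second single point yields a -28.1 kcal/mol reaction energy in electronic energy between the separate, relaxed molecules of the two sides at ωB97X-D/def2-TZVP//B3LYP-D3(BJ)/def2-SVP in the gas phase.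

What remains is the distance between each barrier and the one from the level of the geometry, taken in the same order. For the change of functional alone, from B3LYP-D3(BJ)/def2-SVP to PBE0-D3(BJ)/def2-SVP//B3LYP-D3(BJ)/def2-SVP the barrier, counted from the separated molecules, moves by 0.1 kcal/mol: the two values count as about the same; both barriers are in electronic energy in the gas phase. For the change of both functional and basis set, from B3LYP-D3(BJ)/def2-SVP to ωB97X-D/def2-TZVP//B3LYP-D3(BJ)/def2-SVP the barrier, counted from the separated molecules, rises by 8.7 kcal/mol; both barriers are in electronic energy in the gas phase.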